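Note to self, start with what sits at the reacting atoms in the drawing: `C/[N:1]=[N+:4](\C)[N-:2]C(=O)C(F)(F)F.c1csc([C:8]#[CH:5])c1>>C[N:1]1[N:4](C)[N:2](C(=O)C(F)(F)F)[CH:5]=[C:8]1c1cccs1`. The step drawn here, read from left to right, is a 1,3-dipolar cycloaddition of an azimine to an alkyne.

The azimine is an open chain of three nitrogens, N1, N4 and N2. N1, at one end, carries a methyl group and is double-bonded to N4. N4, in the middle, carries the second methyl group and the formal positive charge. N2, at the other end, carries the formal negative charge and a trifluoroacetyl group, attached through its carbonyl carbon. The alkyne is a thiophene with an ethynyl group on the ring carbon next to sulfur. C8 is the alkyne carbon bonded to the thiophene ring; C5 is the alkyne end and carries one hydrogen.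

Two bonds form: N1-C8, joining the methyl-bearing end nitrogen to the thiophene-bearing carbon, and N2-C5, joining the acylated nitrogen to the carbon with the hydrogen. N1-N4 drops to a single bond. C8-C5, a triple bond in the alkyne, is a double bond in the product. The product as drawn has no formal charges, and N1, N4, N2, C5 and C8 are the atoms of its new ring. Each of the three nitrogens there has three single bonds.

Each barrier stands above the separated molecules; the barriers told here are electronic energies, all at B3LYP-D3(BJ)/def2-SVP; nothing was optimised in a solvent model: the gas-phase geometries are kept, and the energy in such a model is computed on them as they are. From a conductor-like polarizable continuum model of acetonitrile to the SMD (solvation model based on density) continuum model of acetonitrile this step's barrier goes from 11.4 kcal/mol to 10.3 kcal/mol; the shift with the change of model is -1.1 kcal/mol. With 418 steps of this class counted, eight of ten shifts lie from -1.5 kcal/mol to -0.5 kcal/mol, around a median of -1.0 kcal/mol; this step, itself counted, lies within that span. As for a further step of this class, take 1.0 kcal/mol off its barrier in the conductor-like model of acetonitrile to estimate the one in the SMD model of acetonitrile; that estimate has a margin of 0.5 kcal/mol, the span's greatest distance from the median; no error of a continuum model is in that margin, only the spread of the shift. Taking this step as the case, 11.4 kcal/mol less 1.0 kcal/mol is 10.4 kcal/mol; the calculation in the SMD model of acetonitrile gives 10.3 kcal/mol, so that 0.1 kcal/mol lies between the two, inside the margin; without the 1.0 kcal/mol of the rule the gap is 1.1 kcal/mol.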